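`CO[c:8]1[cH:9][cH:1]o[cH:5]1.FC[CH:4]=[O:6]`

What happens to this cycloaddition when the methoxy group on the furan is replaced by a phenyl group?

The single change sits on C8: one member carries a methoxy group there, the other a phenyl group, and the rest of the two reactions is identical. The methoxy member, as drawn, is `CO[c:8]1[cH:9][cH:1]o[cH:5]1.FC[CH:4]=[O:6]>>CO[C:8]1=[CH:9][C@@H:1]2O[C@H:5]1[C@H:4](CF)[O:6]2`. The phenyl member is `c1ccc(-[c:8]2[cH:9][cH:1]o[cH:5]2)cc1.FC[CH:4]=[O:6]>>FC[C@@H:4]1[C@H:5]2O[C@H:1]([CH:9]=[C:8]2c2ccccc2)[O:6]1`.

Read the furan ring around from its oxygen. That oxygen joins C1 and C5, C5 is bonded to C8, C8 to C9, and C9 back to C1. The aldehyde partner brings C4, which carries the fluoromethyl group, and its oxygen O6. Two bonds form, C5-C4 and C1-O6, and C4-O6 drops to a single bond. In the product, C8-C9 is drawn as a double bond, and the path C5, C4, O6, C1, C9, C8 closes a ring of six atoms.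

Now place the group. C8 gains no new bond itself, but it stands directly beside C5, which does. C1 lies across C9 from it. That leaves three questions. What does the change do to the barrier? What happens at each new bond? Where does the step end?

Start with the barrier. Energies are given in electronic energy at ωB97M-V/def2-TZVP//B3LYP-D3(BJ)/def2-SVP in the gas phase and a barrier is counted from the separated molecules, unless something else is named. In the calculation, going from the methoxy member to the phenyl member raises the barrier in electronic energy above the separated molecules at ωB97M-V/def2-TZVP//B3LYP-D3(BJ)/def2-SVP in the gas phase by 2.9 kcal/mol, from 15.9 kcal/mol to 18.8 kcal/mol.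

Next come the two transition states, each endo, with the reacting atoms in a ring of six atoms. Bond orders are Wiberg bond orders in the IAO basis, at B3LYP-D3(BJ)/def2-SVP. Begin with C5-C4, the new bond at the atom beside C8. Then turn to C1-O6. For these two bonds, the two members are about the same in the C5-C4 distance, the C1-O6 distance, the share of its change in bond order that C5-C4 has made and the share of its change in bond order that C1-O6 has made, all at the transition state.

Within each member, which of the two new bonds has come further? At the transition state of the methoxy member, C1-O6 is less advanced than C5-C4, and at the transition state of the phenyl member, C1-O6 is less advanced than C5-C4. As for the place of the saddle point on the path, the transition state is central in both members.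

Where does the step end, once both bonds are made? The reaction energy in electronic energy between the separate, relaxed molecules of the two sides at ωB97M-V/def2-TZVP//B3LYP-D3(BJ)/def2-SVP in the gas phase for the phenyl member, -3.7 kcal/mol, is higher than that for the methoxy member, -6.9 kcal/mol.

And what do the barriers look like at the level used for the geometries? The barrier in electronic energy above the separated molecules at B3LYP-D3(BJ)/def2-SVP in the gas phase for the phenyl member, 15.1 kcal/mol, is higher than that for the methoxy member, 12.6 kcal/mol.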